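A: The step is `CO[C@H:6]1[C:4](=O)[CH:8]=[C:7]1Br>>CO/[CH:6]=[C:7](\Br)[CH:8]=[C:4]=O`. On the left side the ring is four-membered. C6 carries the methoxy group and a hydrogen, C4 is the carbonyl carbon, C7 carries the bromine and C8 carries a hydrogen.

B: And what changes?

A: C4-C6 breaks, C4-C8 rises to a double bond, C7-C6 rises to a double bond and C8-C7 drops to a single bond.

A: The step drawn here, read from left to right, is an electrocyclic ring opening of a cyclobutenone to a vinylketene.

B: What would one expect from these structures alone?

A: The forecaster reasoned that the oxygen lone pair of the methoxy group should stabilise the transition state. The forecaster expected a small effect from the bromine on C7.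

B: And the balance between the two sides?

A: The forecaster thought that opening the ring should favour the product. It reasoned that trading a carbon-carbon single bond for a cumulated double bond should work against the product. The forecaster concluded that the reaction should end uphill.

B: How high is the barrier, then?

A: The level is ωB97M-V/def2-TZVP//B3LYP-D3(BJ)/def2-SVP in the gas phase and the energies are given in electronic energy, unless something else is named; a barrier is counted from the reactant at its lowest located minimum. The calculation finds a 23.4 kcal/mol barrier in electronic energy above the reactant at its lowest located minimum at ωB97M-V/def2-TZVP//B3LYP-D3(BJ)/def2-SVP in the gas phase. The blind forecast of 26.0 kcal/mol for the barrier in electronic energy above the reactant at its lowest located minimum at ωB97M-V/def2-TZVP//B3LYP-D3(BJ)/def2-SVP in the gas phase lies 2.6 kcal/mol over the calculated value.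

B: That is the bare electronic energy. What do the vibrations do to it?

A: The ladder starts with a 21.8 kcal/mol barrier in electronic energy with zero-point energy above the reactant at its lowest located minimum at ωB97M-V/def2-TZVP//B3LYP-D3(BJ)/def2-SVP in the gas phase. Its next rung is a 21.9 kcal/mol barrier in enthalpy above the reactant at its lowest located minimum at ωB97M-V/def2-TZVP//B3LYP-D3(BJ)/def2-SVP in the gas phase. After that stands a 21.4 kcal/mol barrier in free energy (harmonic, 1 atm) above the reactant at its lowest located minimum at ωB97M-V/def2-TZVP//B3LYP-D3(BJ)/def2-SVP in the gas phase.

B: And the softest vibrations?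

A: The treatment of low modes after Grimme gives each vibration an entropy between that of a harmonic oscillator and that of a free rotor, closer to the rotor the softer the vibration, while zero-point energy and enthalpy stay harmonic. Applied here, it leaves a 21.6 kcal/mol barrier in free energy (low modes after Grimme, 1 atm) above the reactant at its lowest located minimum at ωB97M-V/def2-TZVP//B3LYP-D3(BJ)/def2-SVP in the gas phase.

B: And on switching the standard state?

A: The pair for that switch is a 21.4 kcal/mol barrier in free energy (harmonic, 1 M) above the reactant at its lowest located minimum at ωB97M-V/def2-TZVP//B3LYP-D3(BJ)/def2-SVP in the gas phase and a 21.6 kcal/mol barrier in free energy (low modes after Grimme, 1 M) above the reactant at its lowest located minimum at ωB97M-V/def2-TZVP//B3LYP-D3(BJ)/def2-SVP in the gas phase.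

B: Now the same geometries at other levels.

A: With the saddle point and the minima on both sides kept as optimised at B3LYP-D3(BJ)/def2-SVP, the barrier in electronic energy above the reactant at its lowest located minimum in the gas phase comes to 19.1 kcal/mol at B3LYP-D3(BJ)/def2-SVP, 17.8 kcal/mol at B3LYP-D3(BJ)/def2-TZVP, 23.7 kcal/mol at M06-2X/6-31G(d), 23.1 kcal/mol at ωB97X-D/def2-TZVP and 23.4 kcal/mol at ωB97M-V/def2-TZVP.

B: Counted against the level of the geometries?

A: In electronic energy in the gas phase, the change from B3LYP-D3(BJ)/def2-SVP to B3LYP-D3(BJ)/def2-TZVP//B3LYP-D3(BJ)/def2-SVP lowers the barrier, counted from the reactant at its lowest located minimum, by 1.3 kcal/mol. Next, in electronic energy in the gas phase, the change from B3LYP-D3(BJ)/def2-SVP to M06-2X/6-31G(d)//B3LYP-D3(BJ)/def2-SVP raises the barrier, counted from the reactant at its lowest located minimum, by 4.6 kcal/mol. Then, in electronic energy in the gas phase, the change from B3LYP-D3(BJ)/def2-SVP to ωB97X-D/def2-TZVP//B3LYP-D3(BJ)/def2-SVP raises the barrier, counted from the reactant at its lowest located minimum, by 4.0 kcal/mol.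

B: Where does the step lead?

A: The step ends with a reaction energy of -2.3 kcal/mol in electronic energy between the minima at the two ends of the path at ωB97M-V/def2-TZVP//B3LYP-D3(BJ)/def2-SVP in the gas phase. The calculation also has a reaction energy of -4.9 kcal/mol in electronic energy between the minima at the two ends of the path at B3LYP-D3(BJ)/def2-SVP in the gas phase. Its other figure is a reaction energy of -1.9 kcal/mol in electronic energy between the separate, relaxed molecules of the two sides at ωB97M-V/def2-TZVP//B3LYP-D3(BJ)/def2-SVP in the gas phase. The blind forecast of 4.0 kcal/mol for the reaction energy in electronic energy between the separate, relaxed molecules of the two sides at ωB97M-V/def2-TZVP//B3LYP-D3(BJ)/def2-SVP in the gas phase lies 5.9 kcal/mol over the calculated value.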